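In this step, `N[C:2](O)=[CH2:9].C[CH2:8][CH2:4]N>>C/[CH:8]=[CH:4]\N.N[CH:2](O)[CH3:9]`, the bonds to make are C2-H4 and C9-H8, and the bonds to break are H4-C4 and H8-C8. What is called its class here: steps of two public data sets, computed anew, whose bonds form, break and change in order between the same elements and in the same pattern as this one's.

One molecule, `[CH2:9]=[C:2](N)O`, is an open-chain alkene. Its double bond joins C2 to C9: C2 carries an amino group and a hydroxyl group, and C9 is a methylene end with two hydrogens. The other molecule, `C[CH2:8][CH2:4]N`, is propylamine, a saturated chain of three carbons with the amino group at one end. C4 is the carbon that carries that amino group, and beside H4 it holds one further hydrogen. C8 is its neighbour in the chain, and beside H8 it holds one further hydrogen and the terminal methyl group. Both molecules are neutral as drawn, and neither contains a ring.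

Two hydrogens change carbons in the same step. H4 passes from C4 to C2, and H8 passes from C8 to C9. At the saddle point the reacting atoms form a ring of six atoms, running C2, C9, H8, C8, C4, H4 and back to C2.

C4-C8 rises to a double bond in `C/[CH:8]=[CH:4]\N`, where C4 now bears the amino group and one hydrogen, and C8 bears the methyl group and one hydrogen, with amino and methyl drawn cis. C2-C9 drops to a single bond in `[CH3:9][CH:2](N)O`, where C2 now bears the former H4 beside its amino and hydroxyl groups, and C9 has become a methyl group by taking up H8.

Electronic energies in the gas phase, barriers from the separated molecules; both levels on geometries from B3LYP-D3(BJ)/def2-SVP.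

This step's barrier reads 55.4 kcal/mol at B3LYP/def2-SVP and 49.2 kcal/mol at B3LYP-D3(BJ)/def2-SVP, a move by -6.2 kcal/mol.

Of its class 71 steps are computed alike: for them that move has a median of -5.7 kcal/mol, and eight of ten lie between -6.9 kcal/mol and -4.7 kcal/mol: this step lies inside that span.

The barrier at B3LYP/def2-SVP with the class's median added came within 1.2 kcal/mol of the barrier at B3LYP-D3(BJ)/def2-SVP in eight of ten or more of these steps: allow for as much on a next step of the class.

On this step itself 55.4 kcal/mol with the median added gives 49.7 kcal/mol, 0.5 kcal/mol from the 49.2 kcal/mol at B3LYP-D3(BJ)/def2-SVP: within that allowance; with nothing added the two barriers lie 6.2 kcal/mol apart; this step is itself among the 71 steps counted.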